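`[Cl:9][C:5][Cl:3].FC(F)C[C:4]#[CH:7]`

Two bonds have to be made, C5-C7 and C5-C4, and the triple bond C7-C4 has to give way to a double bond: `[Cl:9][C:5][Cl:3].FC(F)C[C:4]#[CH:7]>>FC(F)C[C:4]1=[CH:7][C@:5]1([Cl:9])[Cl:3]`. The step drawn here, read from left to right, is an addition of a singlet carbene to an alkyne (a cyclopropene forms). The carbene is dichlorocarbene, `[Cl:9][C:5][Cl:3]`. Its one carbon, C5, is bonded to Cl9 and Cl3 and to nothing else, and it carries no hydrogen and no formal charge as drawn. The alkyne is `[CH:7]#[C:4]CC(F)F`, a terminal alkyne with a chain of four carbon atoms. C7 is the terminal carbon and bears the one alkyne hydrogen. C4 is the internal carbon, and it bears a methylene group, which is joined in turn to a carbon with two fluorine atoms and one hydrogen. These two carbons carry no label: they stand one and two bonds away from C4, and the drawn change touches neither of them. The two ends of the triple bond differ as drawn, with hydrogen on C7 and the carbon chain on C4. Both new bonds run from the one carbene carbon, C5, to these two ends. No bond is drawn as broken, no atom leaves and no hydrogen moves. The two carbon-chlorine bonds are drawn single on both sides of the arrow. The product, `FC(F)C[C:4]1=[CH:7][C:5]1([Cl:9])[Cl:3]`, holds a new three-membered ring of C4, C5 and C7. In that ring C5 now bears both chlorine atoms, C7 its hydrogen and C4 the difluoroethyl chain, and C4 and C7 are joined by the ring's double bond.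

Barriers from the complex of the two partners, in electronic energy, in the gas phase, on geometries optimised at B3LYP-D3(BJ)/def2-SVP. A complex of the two molecules lies 5.8 kcal/mol below them at B3LYP-D3(BJ)/def2-SVP, and the saddle point 1.9 kcal/mol below them: counted from the separated molecules the barrier would be negative, so the barriers here count from the complex. Keep basis-set superposition in mind: with a double-zeta basis, partners that sit close use each other's basis functions, so the complex and the saddle point both come out a few kcal/mol too low relative to the separated molecules. This step's barrier is 3.9 kcal/mol at B3LYP-D3(BJ)/def2-SVP and 4.8 kcal/mol at B3LYP-D3(BJ)/def2-TZVP: it moves by +0.9 kcal/mol. Its class, 111 steps computed alike, has a median of +0.6 kcal/mol for that change, with eight of ten from 0.0 kcal/mol to +1.1 kcal/mol: this step lies inside that span. Add the class's median to a barrier at B3LYP-D3(BJ)/def2-SVP: in eight of ten or more of these steps the sum lay within 0.6 kcal/mol of the barrier at B3LYP-D3(BJ)/def2-TZVP; on a next step of the class allow for as much. On this step itself 3.9 kcal/mol with the median added gives 4.5 kcal/mol, 0.3 kcal/mol from the 4.8 kcal/mol at B3LYP-D3(BJ)/def2-TZVP: within that allowance; without the median added the miss is 0.9 kcal/mol; this step is one of the 111 steps counted.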